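`COC[C@@H:4]1[CH2:7][CH:5]=[N:1]1`

The bonds that change, C7-C4, C7-C5, N1-C4 and C5-N1, are read off the labelled reaction `COC[C@@H:4]1[CH2:7][CH:5]=[N:1]1>>COC/[CH:4]=[N:1]/[CH:5]=[CH2:7]`. The step drawn here, read from left to right, is a four-electron ring opening of a 1-azetine. The reactant is a single neutral molecule built on a four-membered ring of one nitrogen and three carbons. Going round that ring, the atoms are N1, C4, C7 and C5, and a bond from C5 to N1 closes it. C5-N1 is the one double bond of the ring: C5 bears a single hydrogen and N1 bears none. C7 is a methylene carbon with two hydrogens, joined by single bonds to C4 and C5. C4 bears one hydrogen and a methoxymethyl group, and it is a stereocentre as drawn. The methoxymethyl group is joined to C4 through its own methylene carbon, and its oxygen and methyl group stand outside the ring; none of these atoms carries a label, and none of their bonds changes. On the way to the product, C7-C4 breaks, and with it the ring is lost. No pair of atoms unbonded in the reactant becomes bonded. The other three changes are changes of order along the chain that remains: C7-C5 rises to a double bond, N1-C4 rises to a double bond, and C5-N1 drops to a single bond. New in the product is an open chain with two double bonds, linked by the single bond between N1 and C5. C7 is now a terminal methylene carbon, and C4, still bearing its hydrogen and the methoxymethyl group, is no longer a stereocentre. As drawn, the methoxymethyl group and C5 stand trans across N1-C4. Counted from the reactant at its lowest located minimum; in this class one molecule passes through the saddle point; all at B3LYP-D3(BJ)/def2-SVP, geometries and harmonic frequencies too, as an ideal gas at 298.15 K and 1 atm. The Gibbs free energy of activation is the electronic barrier plus the changes in zero-point energy and thermal enthalpy, plus the entropy term, which is minus the temperature times the change in entropy. This reaction's barrier: 33.0 kcal/mol in electronic energy, 30.7 kcal/mol in free energy; the correction is -2.3 kcal/mol. The entropy term alone comes to -0.5 kcal/mol: a single molecule keeps its translation and nearly all its rotation on the way to the saddle point. Four in five of 329 counted reactions of the class show a correction from -2.4 kcal/mol to -1.1 kcal/mol, median -1.6 kcal/mol; here it lies inside that range. Among these reactions a correction of -1.6 kcal/mol brought the electronic barrier to the one in free energy, within a margin of 0.8 kcal/mol, in at least four cases in five. 33.0 kcal/mol less 1.6 kcal/mol leaves 31.4 kcal/mol; computed: 30.7 kcal/mol; the gap, 0.7 kcal/mol, lies inside the margin.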